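`CC(C)(C)O[C:4]1=[C:9](C#N)[C@H:2]2O[C@@H:3]1[CH:7]=[CH:6]2`

Let me read the drawing. C4 carries the tert-butoxy group. C9 carries the cyano group. C4 and C9 are joined by a double bond. C2 is bonded to C9, and C3 is bonded to C4. So each bridgehead stands next to one substituted carbon. An oxygen links C2 and C3. C6 and C7 form the other bridge, a double bond with one hydrogen on each carbon. Now the step itself: `CC(C)(C)O[C:4]1=[C:9](C#N)[C@H:2]2O[C@@H:3]1[CH:7]=[CH:6]2>>CC(C)(C)O[c:4]1[c:9](C#N)[cH:2]o[cH:3]1.[CH:6]#[CH:7]`. As drawn, from left to right, this step is a retro-Diels-Alder loss of an alkyne from a 7-oxanorbornadiene to a furan. Two bonds break, C2-C6 and C3-C7. C2 and C3 stay with the oxygen in the furan ring. C6 and C7 leave as the alkyne. I fix that picture and move on.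

What would one expect from these structures? The forecaster reasoned that forming the furan ring would supply a large driving force. It reasoned that the transition state should therefore not lie far along the path. The forecaster thought that the bridge bonds would still need to stretch a good deal. It concluded that the transition state would be central. The forecaster reasoned that stretching C3-C7 would put electron deficiency on C3, next to C4 with its tert-butoxy group, but it probably mistook the polarity: by conjugation that group would stabilize a deficiency on C2, not on C3. On that premise it judged stretching C3-C7 to be the better way to begin. It expected C3-C7 to lengthen first and C2-C6 to follow. The forecaster thought, probably mistakenly, that the cyano group on C9 would accommodate negative character emerging at C2; by conjugation that group could take up such charge from C3, not from C2. It pictured one transition state and no intermediate, so the path should run in one stage. The forecaster reasoned that forming the furan ring and the polarizing substituents should hold the barrier down.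

Time to walk the path. Barriers are counted from the minimum at the reactant end of the path; unless something else is named they are given in electronic energy, in the gas phase, at B3LYP-D3(BJ)/def2-SVP. The bond orders are of Wiberg's kind, in the IAO basis. My two bonds to watch are C2-C6 and C3-C7. At 2% of the stretch of the path in which the bonds change the electronic energy at B3LYP-D3(BJ)/def2-SVP in the gas phase is 7.2 kcal/mol above the minimum at the reactant end of the path, with C2-C6 at 1.62 Å (bond order 0.93), C3-C7 at 1.69 Å (0.90).

Where does the transition state lie? The transition state comes at 56% of the stretch of the path in which the bonds change. The blind forecast that the transition state would be central does not hold: judged by how far the bond changes have come at the transition state, 63% on average (under 40% early, over 60% late), the transition state is late; the per cent of the stretch says where it lies on the way, which is another measure.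

The sequence: the blind forecast that C3-C7 would change before C2-C6 along the path stays open: the calculation does not settle it. The forecast that the path would run in one stage holds: along the path the bonds change in one stage.

How high is the climb? The calculation gives a 48.3 kcal/mol barrier in electronic energy above the minimum at the reactant end of the path at ωB97M-V/def2-TZVP//B3LYP-D3(BJ)/def2-SVP in the gas phase. The path's own figure is a 43.4 kcal/mol barrier in electronic energy above the minimum at the reactant end of the path at B3LYP-D3(BJ)/def2-SVP in the gas phase. The blind forecast of 29.0 kcal/mol for the barrier in electronic energy above the minimum at the reactant end of the path at B3LYP-D3(BJ)/def2-SVP in the gas phase was 14.4 kcal/mol too low.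

Then I look at C2-C6 and C3-C7 once more. At 76% of the stretch of the path in which the bonds change the electronic energy at B3LYP-D3(BJ)/def2-SVP in the gas phase is 38.8 kcal/mol above the minimum at the reactant end of the path, with C2-C6 at 2.36 Å (bond order 0.16), C3-C7 at 2.43 Å (0.14). The point at 76% of that stretch is not the path's end: its energy stands 18.6 kcal/mol above the minimum at the product end of the path. The step has a 20.2 kcal/mol reaction energy in electronic energy between the minima at the two ends of the path at B3LYP-D3(BJ)/def2-SVP in the gas phase. At this level the step is uphill between those minima, so the forecast of a large driving force does not hold.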